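Look first at the reacting atoms in `C[N:6](C)Cc1ccco1.C#C[CH2:1][Br:5]>>C#C[CH2:1][N+:6](C)(C)Cc1ccco1.[Br-:5]`. N6 carries two methyl groups and a methylene leading to a furan ring. C1 is a methylene that bears Br5 and stands next to the carbon-carbon triple bond. Now count the charges: the left side is neutral, while the right side has a positive N6 and a free bromide anion. N6-C1 forms and C1-Br5 breaks.

As drawn, from left to right, this step is a Menshutkin reaction (an amine with an alkyl halide).

What would you forecast from the structures alone? The forecaster reasoned that the two methyl groups would leave the approach to C1 open. It thought that the ring oxygen would pull slightly on the electrons of N6. The forecaster argued that the triple bond would spread the positive character developing at C1 and that this would bring the barrier beneath that of a plain primary alkyl bromide. It reasoned that bromide should be a good leaving group and that a polar continuum should stabilise its charge.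

And the energy of the reaction? The forecaster reasoned that charge separation from neutral partners would carry a cost and that a polar continuum would strongly offset it. It judged that the new carbon-nitrogen bond should be robust and that the carbon-bromine bond lost should be weaker. It expected the product side to lie beneath the separated reactants.

Now you need a convention. Energies are given in electronic energy at ωB97M-V/def2-TZVP//B3LYP-D3(BJ)/ma-def2-SVP (with p functions on hydrogen) in a conductor-like polarizable continuum model of acetonitrile, unless something else is named, and a barrier is counted from the separated molecules; the geometries were optimised in that medium too.

On that footing, the calculation gives a 10.4 kcal/mol barrier in electronic energy above the separated molecules at ωB97M-V/def2-TZVP//B3LYP-D3(BJ)/ma-def2-SVP (with p functions on hydrogen) in a conductor-like polarizable continuum model of acetonitrile. The blind forecast of 18.0 kcal/mol for the barrier in electronic energy above the separated molecules at ωB97M-V/def2-TZVP//B3LYP-D3(BJ)/ma-def2-SVP (with p functions on hydrogen) in a conductor-like polarizable continuum model of acetonitrile was 7.6 kcal/mol too high.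

So what happens when you leave the bare electronic energy? Take in the zero-point energy and you reach an 11.3 kcal/mol barrier in electronic energy with zero-point energy above the separated molecules at ωB97M-V/def2-TZVP//B3LYP-D3(BJ)/ma-def2-SVP (with p functions on hydrogen) in a conductor-like polarizable continuum model of acetonitrile. Enthalpy brings an 11.5 kcal/mol barrier in enthalpy above the separated molecules at ωB97M-V/def2-TZVP//B3LYP-D3(BJ)/ma-def2-SVP (with p functions on hydrogen) in a conductor-like polarizable continuum model of acetonitrile. The free energy, in its harmonic form, comes out as a 22.7 kcal/mol barrier in free energy (harmonic, 1 atm) above the separated molecules at ωB97M-V/def2-TZVP//B3LYP-D3(BJ)/ma-def2-SVP (with p functions on hydrogen) in a conductor-like polarizable continuum model of acetonitrile. Treat the low modes separately and you have a 24.0 kcal/mol barrier in free energy (low modes after Grimme, 1 atm) above the separated molecules at ωB97M-V/def2-TZVP//B3LYP-D3(BJ)/ma-def2-SVP (with p functions on hydrogen) in a conductor-like polarizable continuum model of acetonitrile.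

A standard state says at which reference pressure or concentration each dissolved molecule is counted when its free energy is worked out. Change that reference, and the harmonic treatment yields a 20.8 kcal/mol barrier in free energy (harmonic, 1 M) above the separated molecules at ωB97M-V/def2-TZVP//B3LYP-D3(BJ)/ma-def2-SVP (with p functions on hydrogen) in a conductor-like polarizable continuum model of acetonitrile. The low-mode treatment on that reference yields a 22.1 kcal/mol barrier in free energy (low modes after Grimme, 1 M) above the separated molecules at ωB97M-V/def2-TZVP//B3LYP-D3(BJ)/ma-def2-SVP (with p functions on hydrogen) in a conductor-like polarizable continuum model of acetonitrile.

Next, keep the geometries and change the functional. What do you get?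

With the saddle point and the minima on both sides kept as optimised at B3LYP-D3(BJ)/ma-def2-SVP (with p functions on hydrogen), the barrier in electronic energy above the separated molecules in a conductor-like polarizable continuum model of acetonitrile comes to 2.1 kcal/mol at B3LYP-D3(BJ)/ma-def2-SVP (with p functions on hydrogen), 9.7 kcal/mol at M06-2X/def2-TZVP, 7.1 kcal/mol at PBE0-D3(BJ)/def2-TZVP, 10.0 kcal/mol at ωB97X-D/def2-TZVP and 10.4 kcal/mol at ωB97M-V/def2-TZVP.

And the medium? Going from the gas phase to a conductor-like polarizable continuum model of dichloromethane at B3LYP-D3(BJ)/ma-def2-SVP (with p functions on hydrogen), both on the geometries optimised in a conductor-like polarizable continuum model of acetonitrile, in electronic energy, lowers the barrier, counted from the separated molecules, by 4.6 kcal/mol. Then, going from the gas phase to a conductor-like polarizable continuum model of acetonitrile at B3LYP-D3(BJ)/ma-def2-SVP (with p functions on hydrogen), both on the geometries optimised in a conductor-like polarizable continuum model of acetonitrile, in electronic energy, lowers the barrier, counted from the separated molecules, by 5.3 kcal/mol. And finally, going from the gas phase to a conductor-like polarizable continuum model of water at B3LYP-D3(BJ)/ma-def2-SVP (with p functions on hydrogen), both on the geometries optimised in a conductor-like polarizable continuum model of acetonitrile, in electronic energy, lowers the barrier, counted from the separated molecules, by 5.5 kcal/mol.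

Where does the step lead? The step ends with a reaction energy of -22.9 kcal/mol in electronic energy between the separate, relaxed molecules of the two sides at ωB97M-V/def2-TZVP//B3LYP-D3(BJ)/ma-def2-SVP (with p functions on hydrogen) in a conductor-like polarizable continuum model of acetonitrile. The blind forecast of -12.0 kcal/mol for the reaction energy in electronic energy between the separate, relaxed molecules of the two sides at ωB97M-V/def2-TZVP//B3LYP-D3(BJ)/ma-def2-SVP (with p functions on hydrogen) in a conductor-like polarizable continuum model of acetonitrile was 10.9 kcal/mol too high. The calculation also finds a reaction energy of -26.4 kcal/mol in electronic energy between the minima at the two ends of the path at ωB97M-V/def2-TZVP//B3LYP-D3(BJ)/ma-def2-SVP (with p functions on hydrogen) in a conductor-like polarizable continuum model of acetonitrile. The geometry's level adds a reaction energy of -27.3 kcal/mol in electronic energy between the minima at the two ends of the path at B3LYP-D3(BJ)/ma-def2-SVP (with p functions on hydrogen) in a conductor-like polarizable continuum model of acetonitrile.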